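Step to work through: `C=C[C:7]#[N+:8][O-:4].CS[C:9]1=[CH:3]C(=O)C=CC1=O>>C=C[C:7]1=[N:8][O:4][C@@H:3]2C(=O)C=CC(=O)[C@:9]12SC`. C7 carries a vinyl group and is triple-bonded to N8, and N8 holds O4, with a formal plus charge on N8 and a formal minus charge on O4. C9 carries the methylthio group and has a ring carbonyl next to it. C3 carries one hydrogen and has the other ring carbonyl next to it. C9 and C3 share the ring double bond. Partner A is `C=C[C:7]#[N+:8][O-:4]`, which bears O4, C7 and N8, and partner B is `CS[C:9]1=[CH:3]C(=O)C=CC1=O`, which bears C3 and C9. The ring of partner B has six members and two carbonyl groups.

As drawn, from left to right, this step is a 1,3-dipolar cycloaddition of a nitrile oxide to an alkene.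

As drawn, two bonds form, C7-C9 and O4-C3. C7-N8 goes from triple to double, and C9-C3 drops to a single bond. Open questions: does any intermediate stand between the two sides, how far along is each new bond at the saddle point, and which partner gives electrons?

On the first, the path runs in one stage, and the saddle point has a single imaginary frequency of 423i cm-1. Now the geometry there: the optimised structure has 2.12 Å for C7-C9 and 2.17 Å for O4-C3 at the transition state. For comparison, the product has C7-C9 measuring 1.53 Å at the product end of the path and O4-C3 measuring 1.45 Å.

How far has each bond come? Charges are IAO charges and bond orders are Wiberg bond orders in the IAO basis, at B3LYP-D3(BJ)/def2-SVP. C7-C9 stands at 37% of its change in bond order at the transition state, and O4-C3 stands at 31% of its change in bond order. The old skeleton at the saddle point shows a C7-N8 bond order of 2.00, a C9-C3 bond order of 1.42 and an N8-O4 bond order of 1.39. This is an early transition state.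

Now the electrons. Comparing the frontier orbitals across the two partners, the gap from the HOMO of partner A to the LUMO of partner B at B3LYP-D3(BJ)/def2-SVP, 3.2 eV, is smaller than the gap from the HOMO of partner B to the LUMO of partner A at B3LYP-D3(BJ)/def2-SVP, 5.1 eV. In the computed saddle point, partner A has given up 0.04 e of charge at the transition state, and partner B has taken up 0.04 e of charge at the transition state.

Then the height of the climb. Unless something else is named, barriers are counted from the separated molecules and given in electronic energy, in the gas phase, at PBE0-D3(BJ)/def2-TZVP//B3LYP-D3(BJ)/def2-SVP. The calculation gives a 13.6 kcal/mol barrier at PBE0-D3(BJ)/def2-TZVP//B3LYP-D3(BJ)/def2-SVP in the gas phase, in electronic energy, above the separated molecules. And where does the step end? The computed end point comes as a reaction energy of -30.2 kcal/mol at PBE0-D3(BJ)/def2-TZVP//B3LYP-D3(BJ)/def2-SVP in the gas phase, in electronic energy, between the separate, relaxed molecules of the two sides.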